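The forecaster could see two drawn molecules, the list of bonds that change, and the level and medium of the calculation to come; it could see no energy, no geometry of the saddle point and no bond order. The step is `[NH:5]=[CH2:9].[OH:6][CH:7]1[CH2:3][CH2:2]1>>[CH2:3]=[CH2:2].[NH2:5][CH2:9][CH:7]=[O:6]`. Partner A is `[OH:6][CH:7]1[CH2:3][CH2:2]1`, which bears H6, C2, C3, O6 and C7, and partner B is `[CH2:9]=[NH:5]`, which bears N5 and C9. As drawn, the three-membered ring of partner A gives up its two methylene carbons as `[CH2:3]=[CH2:2]`. The bonds C7-C3 and C7-C2 break, and O6-H6 breaks as well. The bonds N5-H6 and C9-C7 form, and what remains is `NCC=O`.

The forecaster reasoned that three bonds breaking and two forming in a single step would be costly. It reasoned that the two ring bonds at C7 would have to be paid for before the carbonyl group and the new carbon-carbon bond could give anything back. The forecaster thought the imine an acceptor lacking any activating group, and it thought the hydroxyl proton not acidic, so that the transfer of H6 would be no easy handoff. A barrier above those usual for pericyclic reactions was therefore expected. For the proton, the forecaster argued that ring opening would be the main cost, so that H6 should lie about midway between O6 and N5, somewhat on the oxygen side. With the heavy atoms also pictured about midway, the forecaster judged that the transition state would be central.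

The geometry comes before the energy. In the reactant complex the calculation has an O6-H6 distance of 0.98 Å at the reactant end of the path, and the optimised saddle point has an O6-H6 distance of 1.72 Å at the transition state. On this distance, the forecast of 1.15 Å for O6-H6 came out 0.57 Å too short. The other side of the proton shows an N5-H6 distance of 1.06 Å, against an N5-H6 distance of 1.02 Å at the product end of the path. The blind forecast of 1.30 Å for N5-H6 at the transition state came out 0.24 Å too long. Among the carbon atoms, C7-C2 at the transition state, 1.99 Å, is longer than C7-C3, 1.63 Å, and the new carbon-carbon contact stands at a C9-C7 distance of 2.22 Å at the transition state.

How far each bond has come is a matter of bond orders; the charges are IAO charges and the bond orders are of Wiberg's kind, in the IAO basis, at B3LYP-D3(BJ)/def2-SVP. For the proton, O6-H6 has made 84% of its change in bond order at the transition state, and N5-H6 has made 81% of its change in bond order. For the ring, C7-C2 has made 57% of its change in bond order, while C7-C3 has made 22% of its change in bond order. As for the bond between the partners, C9-C7 has made 30% of its change in bond order. Over the whole set, on average the several forming and breaking bonds stand at 55% of their change in bond order. Regarding the look of the saddle point, the blind forecast that the transition state would be central holds: the transition state is central.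

There remains the energy, and its convention needs stating: barriers are counted from the complex of the two partners; unless something else is named they are given in electronic energy, in the gas phase, at ωB97M-V/def2-TZVP//B3LYP-D3(BJ)/def2-SVP. Counted otherwise, the climb comes out as a barrier of 39.7 kcal/mol in electronic energy above the separated molecules at B3LYP-D3(BJ)/def2-SVP in the gas phase. From the complex, the computed result is a barrier of 60.2 kcal/mol in electronic energy above the complex of the two partners at ωB97M-V/def2-TZVP//B3LYP-D3(BJ)/def2-SVP in the gas phase. Here the blind forecast of 41.0 kcal/mol for the barrier in electronic energy above the complex of the two partners at ωB97M-V/def2-TZVP//B3LYP-D3(BJ)/def2-SVP in the gas phase came out 19.2 kcal/mol too low.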